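`C[C:10](C)([O:11][N:6]=[CH2:15])[NH2:1]>>[CH3:15][N:6]=[O:11].C[C:10](C)=[NH:1]` is the first reaction, and `[H]/[N:2]=[C:12](\N)[N:4]1C[C:3]1(C)[CH3:5]>>C[C:3](C[N:4]=[C:12](N)[NH2:2])=[CH2:5]` is the second reaction. Do the two barriers keep their order, and their distance from one another, on the way from electronic energy to free energy?

Notes to self on the structures, starting with the first reaction. The reactant `C[C:10](C)([O:11][N:6]=[CH2:15])[NH2:1]` is an open chain. Its centre is C10, a carbon with four substituents: two methyl groups, the amino nitrogen N1 and the oxygen O11. N1 carries two hydrogens, and H1 is the one that moves. O11 is bonded on to N6, and N6 is double-bonded to the terminal methylene carbon C15. That end of the molecule is an oxime ether of formaldehyde. Walking along the chain gives H1, N1, C10, O11, N6, C15. At the transition state the reacting atoms form a ring of six atoms, with H1 at one end of the chain reaching C15 at the other. What changes: C15-H1 forms. H1-N1 breaks. O11-C10 breaks. C10-N1 rises to a double bond, N6-O11 rises to a double bond, and C15-N6 drops to a single bond. That is one bond that forms and two that break. The products are `[CH3:15][N:6]=[O:11]`, nitrosomethane, whose methyl group is the old methylene C15 plus H1, and `C[C:10](C)=[NH:1]`, the imine of acetone, in which N1 keeps one hydrogen. New at the end are a nitroso group and an imine at C10. Gone are the oxime ether and the amino group. O11-C10 breaks, and this bond is the only link between the nitrogen-oxygen part and the C10 part, which leaves two separate molecules.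

Now the second reaction. The reactant `[H]/[N:2]=[C:12](\N)[N:4]1C[C:3]1(C)[CH3:5]` holds a ring of three atoms, an aziridine: N4, an unlabelled methylene carbon, and C3. C3 carries two methyl groups, and one of them is C5 with H5 on it. Outside the ring, N4 carries C12. C12 also holds an amino group and a double bond to N2, which has one hydrogen. Three nitrogens on one carbon: a guanidine unit, with one of its nitrogens built into the small ring. The chain to follow is H5, C5, C3, N4, C12, N2. At the transition state the reacting atoms form a ring of six atoms here too. What changes: N2-H5 forms. C5-H5 breaks. C3-N4 breaks. C3-C5 rises to a double bond, C12-N4 rises to a double bond, and C12-N2 drops to a single bond. Again one bond forms and two break. The product `C[C:3](C[N:4]=[C:12](N)[NH2:2])=[CH2:5]` is an open chain. C5 is now a terminal alkene carbon, N2 has become an amino nitrogen, and N4 is the imine nitrogen of the guanidine. The unlabelled methylene carbon still joins N4 to C3, and the atoms stay in one molecule. Gone is the aziridine; new is the alkene.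

Side by side, off the drawings. Alike: in both, a hydrogen crosses from one end of a six-atom chain to the other, a single bond in the middle of the chain is cut, and the double bonds shift along. Unlike: in the first reaction the hydrogen leaves a nitrogen and lands on a carbon, and the cut bond joins carbon to oxygen. In the second reaction the hydrogen leaves a carbon and lands on a nitrogen, and the cut bond joins carbon to nitrogen inside a small ring. The heteroatoms differ as well: one oxygen and two nitrogens against three nitrogens. On the count of molecules and on the hydrogen, the first reaction turns one molecule into two, the second reaction one into one; in both a hydrogen is among the atoms whose bonds form or break.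

Each barrier is counted from the minimum at the reactant end of the path; all stand at ωB97M-V/def2-TZVP on geometries from B3LYP-D3(BJ)/def2-SVP in the gas phase. Zero-point and thermal terms come from the frequencies at B3LYP-D3(BJ)/def2-SVP, at 298.15 K. From electronic energy to free energy, the first reaction's barrier in kcal/mol reads 37.0, 32.5 (zero-point energy added), 32.7 (enthalpy), 31.8 (free energy, harmonic, 1 atm), 32.0 (free energy, low modes after Grimme, 1 M). For the second reaction, in kcal/mol: 34.9 in electronic energy, 31.8 with zero-point energy, 31.3 as an enthalpy, 32.3 as a free energy (harmonic, 1 atm), 32.2 as a free energy (low modes after Grimme, 1 M).

Going through the ladder one rung at a time, adding zero-point energy moves the first reaction's barrier by -4.5 kcal/mol and the second reaction's by -3.1 kcal/mol: the first reaction's step is the lower by 1.4 kcal/mol. For the thermal part, from enthalpy to free energy (harmonic, 1 atm) the second reaction's barrier shifts by +1.0 kcal/mol and the first reaction's by -0.9 kcal/mol; 1.9 kcal/mol lies between the two steps, and the higher one is the second reaction's. A move of the standard state from 1 atm to 1 M changes neither free-energy barrier: one species goes in and one saddle point comes out in each reaction.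

Where does each zero-point step sit among other computed reactions of its own kind? The first reaction's zero-point step, -4.5 kcal/mol, lies between the first and the last tenth of the 1,588 computed reactions in which one molecule ends as more: median -4.2 kcal/mol, first and last tenth -6.1 kcal/mol and -2.3 kcal/mol. Next to it, -3.1 kcal/mol is the second reaction's zero-point step; the 5,363 computed reactions in which one molecule stays one have a median of -2.2 kcal/mol, with the first tenth at -3.9 kcal/mol and the last at -0.9 kcal/mol: it lies between the two tenths.

Back to the opening question: in electronic energy the first reaction's barrier is the higher by 2.1 kcal/mol; in free energy (low modes after Grimme, 1 M) the second reaction's is, by 0.2 kcal/mol: the order has turned round. And how common is this ordering of the two zero-point steps? As in 73 of 100 pairs of this kind, the reaction whose molecule ends as more has the lower zero-point step.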